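Three bonds have to change in `c1ccc([N:2]=[C:8]=[N:3]c2ccccn2)nc1.[O:4]=[CH:10][OH:1]>>c1ccc([NH:2]/[C:8](=[N:3]/c2ccccn2)[O:4][CH:10]=[O:1])nc1`: N2-H1 and C8-O4 form, and O1-H1 breaks. Reading the drawing as a synthetic chemist, I see the acid hydrogen H1 leave O1 and end up on N2, one of the two nitrogens of the carbodiimide. The acid's carbonyl oxygen O4 ends up on C8, the carbon between those two nitrogens. Each nitrogen carries a pyridine ring, so the two ends of the carbodiimide are alike as drawn. On the way, N2-C8 drops to a single bond, O4-C10 drops to a single bond and C10-O1 rises to a double bond. The oxygen that held H1 therefore ends up as the carbonyl oxygen of the product, and O4 ends up linking C8 and C10.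

As drawn, from left to right, this step is an addition of a carboxylic acid to a carbodiimide over a ring of six, giving the O-acylisourea.

The saddle point of this step and the minima on both sides were optimised at B3LYP-D3(BJ)/def2-SVP. Every other level here is a single point on those structures. I want two numbers from each level. How high is the barrier, and what is the balance of the whole step? And how far apart do the levels put them?

Unless the sentence names something else, read every energy as electronic energy at B3LYP-D3(BJ)/def2-SVP in the gas phase and every barrier as measured from the separated molecules. For getting over the saddle point, the calculation finds a 3.5 kcal/mol barrier at B3LYP-D3(BJ)/def2-SVP in the gas phase, in electronic energy, above the separated molecules. The balance of the whole step is a -22.2 kcal/mol reaction energy at B3LYP-D3(BJ)/def2-SVP in the gas phase, in electronic energy, between the separate, relaxed molecules of the two sides.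

I take the basis sets one at a time, then the functionals. Keep the functional and swap the basis set, and the step has a 10.0 kcal/mol barrier at B3LYP-D3(BJ)/def2-TZVP//B3LYP-D3(BJ)/def2-SVP in the gas phase, in electronic energy, above the separated molecules. The whole step comes to a -15.1 kcal/mol reaction energy at B3LYP-D3(BJ)/def2-TZVP//B3LYP-D3(BJ)/def2-SVP in the gas phase, in electronic energy, between the separate, relaxed molecules of the two sides. From B3LYP-D3(BJ)/def2-SVP to B3LYP-D3(BJ)/def2-TZVP//B3LYP-D3(BJ)/def2-SVP the barrier, counted from the separated molecules, rises by 6.5 kcal/mol; both barriers are in electronic energy in the gas phase.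

One more level carries the same functional name, with a different basis set and no dispersion term in its name. There the calculation finds a 10.9 kcal/mol barrier at B3LYP/6-31G(d)//B3LYP-D3(BJ)/def2-SVP in the gas phase, in electronic energy, above the separated molecules. The balance of the step stands at a -15.2 kcal/mol reaction energy at B3LYP/6-31G(d)//B3LYP-D3(BJ)/def2-SVP in the gas phase, in electronic energy, between the separate, relaxed molecules of the two sides. From B3LYP-D3(BJ)/def2-SVP to B3LYP/6-31G(d)//B3LYP-D3(BJ)/def2-SVP the barrier, counted from the separated molecules, rises by 7.4 kcal/mol; both barriers are in electronic energy in the gas phase.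

Now the functional itself changes, and the basis set is that of the first single point. The step has an 8.3 kcal/mol barrier at PBE0-D3(BJ)/def2-TZVP//B3LYP-D3(BJ)/def2-SVP in the gas phase, in electronic energy, above the separated molecules. Beside it stands a -19.4 kcal/mol reaction energy at PBE0-D3(BJ)/def2-TZVP//B3LYP-D3(BJ)/def2-SVP in the gas phase, in electronic energy, between the separate, relaxed molecules of the two sides. From B3LYP-D3(BJ)/def2-SVP to PBE0-D3(BJ)/def2-TZVP//B3LYP-D3(BJ)/def2-SVP the barrier, counted from the separated molecules, rises by 4.8 kcal/mol; both barriers are in electronic energy in the gas phase.

One more functional remains, on that same basis set. Here the step shows a 12.6 kcal/mol barrier at ωB97X-D/def2-TZVP//B3LYP-D3(BJ)/def2-SVP in the gas phase, in electronic energy, above the separated molecules. Its balance comes to a -17.0 kcal/mol reaction energy at ωB97X-D/def2-TZVP//B3LYP-D3(BJ)/def2-SVP in the gas phase, in electronic energy, between the separate, relaxed molecules of the two sides. From B3LYP-D3(BJ)/def2-SVP to ωB97X-D/def2-TZVP//B3LYP-D3(BJ)/def2-SVP the barrier, counted from the separated molecules, rises by 9.1 kcal/mol; both barriers are in electronic energy in the gas phase.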